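Which bonds have to be made and which have to be broken in `COC(=O)c1cc[c:8]([O:1]/[C:9](C(F)(F)F)=[N:2]/C)cc1>>COC(=O)c1cc[c:8]([N:2](C)[C:9](C(F)(F)F)=[O:1])cc1`?

C8-N2 has to be made and C8-O1 has to be broken. As drawn, from left to right, this step is a Chapman rearrangement. The reactant is an aryl imidate, and its four reacting atoms form the chain C8, O1, C9, N2. C8 belongs to a six-membered benzene ring, and the ring carbon opposite C8 carries a methyl ester group. C8 itself bears no hydrogen, and its two ring neighbours bear one hydrogen each. O1 has two partners in the reactant, C8 and C9, and it links the ring to C9. C9 carries a trifluoromethyl group and stands in a double bond to N2. N2 carries a methyl group, and in the reactant it has no bond to the ring.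

The product is an amide, and its chain of reacting atoms runs O1, C9, N2, C8. N2 there has three partners: C8, C9 and the methyl group. O1 has one partner, C9. Two further bonds differ between the drawings, both within the O1, C9, N2 unit. O1-C9 rises to a double bond. C9-N2 drops to a single bond. C8 stands at the oxygen end of that unit in the reactant and at the nitrogen end in the product.

Every barrier here is an electronic energy at B3LYP-D3(BJ)/def2-SVP; nothing was optimised in a solvent model: the gas-phase geometries are kept, and the energy in such a model is computed on them as they are; the zero of every barrier is the reactant at its lowest located minimum. This step has a barrier of 41.9 kcal/mol in the gas phase and one of 39.0 kcal/mol in a conductor-like polarizable continuum model of acetonitrile: a change of -2.9 kcal/mol. Across the 151 steps counted in this class, the median of the shifts is -2.1 kcal/mol, and -3.5 kcal/mol to -1.1 kcal/mol is the span of eight in ten; this step is one of the counted; it lies within that span. Should a further step of the class come up, the estimate of the barrier in the conductor-like model of acetonitrile is the value in the gas phase less 2.1 kcal/mol; the margin on that is 1.4 kcal/mol, the span's greatest distance from the median; the margin is on the shift alone, not on how true the continuum model is; at 1.4 kcal/mol the margin is over half of the median's 2.1 kcal/mol: the rule says which way the barrier shifts rather than how far. Taking this step as the case, 41.9 kcal/mol less 2.1 kcal/mol is 39.8 kcal/mol, and the calculation in the conductor-like model of acetonitrile has 39.0 kcal/mol, and that leaves 0.8 kcal/mol, inside the margin; the barrier in the gas phase, left as it is, lies 2.9 kcal/mol from the value computed in the conductor-like model of acetonitrile.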